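Read as drawn, the diene `[CH2:6]=[CH:3][CH:2]=[CH2:1]` carries only hydrogen on its four carbons, with the methylene ends C1 and C6 flanking the inner pair C2 and C3. Its partner `N#C/[CH:8]=[CH:5]/C#N` has a cyano group on each alkene carbon, C5 and C8, the two groups standing trans across the double bond. In the product `N#C[C@@H:8]1[CH2:6][CH:3]=[CH:2][CH2:1][C@H:5]1C#N` a six-membered carbocycle has closed. C6-C8 forms and C1-C5 forms. C6-C3 drops to a single bond, as does C2-C1, and C8-C5 drops to a single bond as well, while C3-C2 rises to a double bond. The cyano groups end up on neighbouring ring carbons.

The forecaster reasoned that each cyano group would bring down the empty orbital of the alkene partner and steady the negative charge growing on its carbon. It reasoned that the climb should therefore stay below that of an unsubstituted alkene. The forecaster thought that the diene would have to pay for turning into its s-cis form, and that this cost would be part of a climb counted from the free molecules. For the reaction energy, the forecaster argued that the exchange of two pi bonds for two sigma bonds should release much energy, and that the conjugation given up by the cyano groups should take a little of it back.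

Before any energy is quoted its convention has to be fixed: the level is ωB97M-V/def2-TZVP//B3LYP-D3(BJ)/def2-SVP in the gas phase and the energies are given in electronic energy, unless something else is named; a barrier is counted from the separated molecules. For the saddle point, whose reacting atoms form a ring of six, the calculation gives a barrier in electronic energy above the separated molecules at ωB97M-V/def2-TZVP//B3LYP-D3(BJ)/def2-SVP in the gas phase that comes to 16.0 kcal/mol. The blind forecast of 19.0 kcal/mol for the barrier in electronic energy above the separated molecules at ωB97M-V/def2-TZVP//B3LYP-D3(BJ)/def2-SVP in the gas phase came out 3.0 kcal/mol too high. Across the whole step the computed result is a reaction energy of -49.4 kcal/mol in electronic energy between the separate, relaxed molecules of the two sides at ωB97M-V/def2-TZVP//B3LYP-D3(BJ)/def2-SVP in the gas phase. As to this second quantity, the blind forecast of -40.0 kcal/mol for the reaction energy in electronic energy between the separate, relaxed molecules of the two sides at ωB97M-V/def2-TZVP//B3LYP-D3(BJ)/def2-SVP in the gas phase came out 9.4 kcal/mol too high.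

The same saddle point can be referred to another starting point. Taken from there, the optimised structures yield a barrier in electronic energy above the complex of the two partners at ωB97M-V/def2-TZVP//B3LYP-D3(BJ)/def2-SVP in the gas phase that comes to 17.8 kcal/mol. At the level of the geometries themselves, counted from the complex of the two partners the barrier in electronic energy at B3LYP-D3(BJ)/def2-SVP in the gas phase is 3.0 kcal/mol higher than counted from the separated molecules. One caution: in a basis of this size each partner borrows the other's basis functions once the two are close, which lowers the complex and the transition state by a few kcal/mol against the separated molecules (basis-set superposition).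

The choice of level is the next variable, and keeping the structures of the saddle point and of the minima on both sides as B3LYP-D3(BJ)/def2-SVP gave them, the barrier in electronic energy above the separated molecules in the gas phase is 10.7 kcal/mol at B3LYP-D3(BJ)/def2-SVP, 9.8 kcal/mol at B3LYP-D3(BJ)/6-31G(d), 8.6 kcal/mol at PBE0-D3(BJ)/def2-SVP, 17.0 kcal/mol at ωB97X-D/def2-TZVP and 16.0 kcal/mol at ωB97M-V/def2-TZVP. Against the geometry's own level, going from B3LYP-D3(BJ)/def2-SVP to ωB97X-D/def2-TZVP//B3LYP-D3(BJ)/def2-SVP, in electronic energy in the gas phase, raises the barrier, counted from the separated molecules, by 6.2 kcal/mol. In the other hybrid tested, going from B3LYP-D3(BJ)/def2-SVP to PBE0-D3(BJ)/def2-SVP//B3LYP-D3(BJ)/def2-SVP, in electronic energy in the gas phase, lowers the barrier, counted from the separated molecules, by 2.1 kcal/mol. The medium comes last: going from the gas phase to the SMD (solvation model based on density) continuum model of acetonitrile at B3LYP-D3(BJ)/def2-SVP, in electronic energy, lowers the barrier, counted from the separated molecules, by 1.2 kcal/mol, whereas going from the gas phase to the SMD (solvation model based on density) continuum model of toluene at B3LYP-D3(BJ)/def2-SVP, in electronic energy, moves the barrier, counted from the separated molecules, by 0.2 kcal/mol, which counts as about the same.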